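Seeing the structures, the forecaster thought first of the two saturated carbons of the ring and the hydrogens they carry. The step as drawn is `CC(=O)N1[CH2:3][CH:7]=[C:5](c2ccccc2F)[CH2:9]1>>CC(=O)n1[cH:3][cH:7][c:5](-c2ccccc2F)[cH:9]1.[H][H]`. As drawn, from left to right, this step is a loss of dihydrogen from a five-membered ring (a 1,4-elimination across the ring).

The ring of the reactant holds five atoms: the nitrogen, C3, C7, C5 and C9. The nitrogen bears an acetyl group and C5 bears a fluorophenyl group. H3 is bonded to C3 and H9 to C9, and both of these carbons are bonded to the ring nitrogen. C7 and C5 share the one double bond of the ring. Reading across the arrow, H3-H9 forms and H3-C3 and C9-H9 break, so one bond forms and two break. In the pyrrole ring as drawn on the right, C3-C7 and C5-C9 gain double-bond character, and C7-C5 drops to a single bond.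

The forecaster reasoned that the new ring would supply the driving force. It reasoned that the cost would come from two strong carbon-hydrogen bonds stretching at once, with the hydrogen-hydrogen bond still unfinished. The forecaster judged the substituents to matter only mildly. The acetyl group was thought to help little, and the fluorophenyl group was thought to give the transition state a small stabilization. The forecaster concluded that the barrier should lie close to that of the parent dihydro heterocycle. The forecaster then pictured a synchronous loss of dihydrogen. C9-H9 should be clearly lengthened at the saddle point. H3-H9 should be short there but still appreciably stretched. It concluded that the transition state should be central.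

Turning to the calculation, the path runs in one stage. The optimised reactant has a C9-H9 distance of 1.10 Å at the reactant end of the path and an H3-C3 distance of 1.11 Å. How far have these two bonds opened at the saddle point? The structure there has a C9-H9 distance of 1.50 Å at the transition state. For this bond, the forecast of 1.50 Å for C9-H9 was exactly right, which counts as a hit. On the other side of the ring stands an H3-C3 distance of 1.52 Å. H3-C3 at the transition state, 1.52 Å, and C9-H9, 1.50 Å, are about the same.

The two hydrogens are the next concern. The departing dihydrogen has an H3-H9 distance of 0.76 Å at the product end of the path, and the saddle point has an H3-H9 distance of 1.09 Å at the transition state. The forecast of 1.00 Å for H3-H9 was 0.09 Å too short, which counts as a hit.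

Lengths are one measure, and the electrons give another. Here the charges are IAO charges and the bond orders are of Wiberg's kind, in the IAO basis, at B3LYP-D3(BJ)/def2-SVP. How is charge shared out on the atoms that change partners? In the reactant and at the saddle point, H3 has a charge of 0.14 e on H3 at the reactant end of the path and a charge of -0.01 e on H3 at the transition state. The other hydrogen, H9, has a charge of 0.13 e on H9 at the reactant end of the path and a charge of 0.00 e on H9 at the transition state. Their carbons complete the set, with C3 at a charge of -0.13 e on C3 at the reactant end of the path and a charge of -0.07 e on C3 at the transition state. For C9 the pair is a charge of -0.14 e on C9 at the reactant end of the path and a charge of -0.09 e on C9 at the transition state.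

The saddle point also has H3-C3 with a bond order of 0.47, C9-H9 with a bond order of 0.48 and H3-H9 with a bond order of 0.40. Around the ring stand C3-C7 with a bond order of 1.25, C5-C9 with a bond order of 1.20 and C7-C5 with a bond order of 1.55. Expressed as progress, the three forming and breaking bonds have made 46% of their change in bond order on average. For the two bonds that break, at the transition state, H3-C3 and C9-H9 are about equally far along. On the position of the saddle point, the blind forecast that the transition state would be central holds: the saddle point is central.

Energies remain. The level is M06-2X/def2-TZVP//B3LYP-D3(BJ)/def2-SVP in the gas phase, the energies are given in electronic energy and a barrier is counted from the minimum at the reactant end of the path, unless something else is named. Between the two ends of the step, the calculation gives a 12.9 kcal/mol reaction energy between the minima at the two ends of the path, in electronic energy at M06-2X/def2-TZVP//B3LYP-D3(BJ)/def2-SVP in the gas phase. What does a continuum medium do to the climb? The barrier, counted from the reactant at its lowest located minimum, moves by 0.5 kcal/mol on the way from the gas phase into a conductor-like polarizable continuum model of toluene, at B3LYP-D3(BJ)/def2-SVP, in electronic energy: the two values count as about the same. The barrier, counted from the reactant at its lowest located minimum, moves by 0.5 kcal/mol on the way from the gas phase into the SMD (solvation model based on density) continuum model of toluene, at B3LYP-D3(BJ)/def2-SVP, in electronic energy: the two values count as about the same. The barrier, counted from the reactant at its lowest located minimum, moves by 0.7 kcal/mol on the way from the gas phase into the SMD (solvation model based on density) continuum model of acetonitrile, at B3LYP-D3(BJ)/def2-SVP, in electronic energy: the two values count as about the same. How high is the climb across the functionals and basis sets? The barrier in electronic energy above the minimum at the reactant end of the path in the gas phase, always with the saddle point and the minima on both sides as optimised at B3LYP-D3(BJ)/def2-SVP, comes to 57.1 kcal/mol at B3LYP-D3(BJ)/def2-SVP, 62.4 kcal/mol at M06-2X/6-31G(d), 61.5 kcal/mol at ωB97X-D/6-311+G(d,p), 61.2 kcal/mol at ωB97X-D/def2-TZVP and 60.9 kcal/mol at M06-2X/def2-TZVP. The blind forecast of 42.0 kcal/mol for the barrier in electronic energy above the minimum at the reactant end of the path at M06-2X/def2-TZVP//B3LYP-D3(BJ)/def2-SVP in the gas phase was 18.9 kcal/mol too low.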